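`C[CH:4]=[CH2:6].CC[C:2](=O)[C:3]#N`

Four atoms make up the ring in which the bonds change at the saddle point: C2, C3, C4 and C6. What has to be known about them can be read from the structures. In `CC[C:2](=O)[C:3]#N` the carbonyl carbon C2 carries the cyano carbon C3 directly. In `C[CH:4]=[CH2:6]` the methyl-bearing carbon C4 is doubly bonded to the methylene end C6. In the product `CC[C:2](=O)[CH2:6][CH:4](C)[C:3]#N` the alkene carbons stand between the two: C6 is attached to C2, and C4 holds C3. So C6-C2 forms, C4-C3 forms, C2-C3 breaks, and C4-C6 drops to a single bond. The acyl group and the cyano group have been added across the alkene, all in the same step.

What does such a step cost, and how does the answer depend on the level that is asked? Before any energy can be quoted, the convention must be fixed: the level is B3LYP-D3(BJ)/def2-SVP in the gas phase and the energies are given in electronic energy, unless something else is named; a barrier is counted from the separated molecules. The saddle point and the minima on both sides were optimised there; every other level is a single point on those structures.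

Which contribution can be separated out within the geometry's own level? Here the calculation has an entry of its own: at B3LYP-D3(BJ)/def2-SVP, in electronic energy, the D3(BJ) dispersion term lowers the barrier, counted from the separated molecules, by 7.2 kcal/mol.

What does a change of level do to the barrier? For the next level in turn, going from B3LYP-D3(BJ)/def2-SVP to M06-2X/def2-TZVP//B3LYP-D3(BJ)/def2-SVP, in electronic energy in the gas phase, raises the barrier, counted from the separated molecules, by 2.7 kcal/mol. And for the remaining one? There, going from B3LYP-D3(BJ)/def2-SVP to ωB97M-V/def2-TZVP//B3LYP-D3(BJ)/def2-SVP, in electronic energy in the gas phase, raises the barrier, counted from the separated molecules, by 2.6 kcal/mol.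

With the shifts known, what are the barriers themselves? Computed for this one saddle point, the barrier in electronic energy above the separated molecules in the gas phase, always with the saddle point and the minima on both sides as optimised at B3LYP-D3(BJ)/def2-SVP, comes to 46.1 kcal/mol at B3LYP-D3(BJ)/def2-SVP, 53.3 kcal/mol at B3LYP/def2-SVP, 48.8 kcal/mol at M06-2X/def2-TZVP and 48.7 kcal/mol at ωB97M-V/def2-TZVP.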